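The question is how long the two forming bonds are at the transition state of the step `FC(F)(F)/[CH:8]=[CH:6]/[CH:9]=[CH2:7].O=C1C=CC(=O)[CH:2]=[C:1]1F>>O=C1C=CC(=O)[C@H:2]2[C@@H:8](C(F)(F)F)[CH:6]=[CH:9][CH2:7][C@@:1]12F`, where on the path that transition state lies, and how high the barrier stands.

The forecaster thought that both molecules were electron-poor. It reasoned that the trifluoromethyl group on C8 drained the chain from C8 to C7. It reasoned that the two carbonyl groups and the fluorine on C1 drained the double bond between C1 and C2.

The step drawn here, read from left to right, is a Diels-Alder reaction. Partner A is `[CH2:7]=[CH:9]/[CH:6]=[CH:8]/C(F)(F)F`, which bears C6, C7, C8 and C9, and partner B is `O=C1C=CC(=O)[C:1](F)=[CH:2]1`, which bears C1 and C2.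

C7 is the methylene end of the chain, and C8 is the end that bears the trifluoromethyl group. In the ring, C1 bears the fluorine and C2 bears a hydrogen. C7-C1 and C8-C2 are the two bonds that form, and they close a new six-membered ring of C1, C2, C8, C6, C9 and C7. C9-C6 rises to a double bond. C7-C9 drops to a single bond, and so do C6-C8 and C1-C2.

The forecaster reasoned that two such molecules would lack the favorable donor-acceptor polarization, and it expected a barrier above that of a plain quinone with a simple diene. The forecaster reasoned that C1 would become a quaternary centre and would resist the approach of C7. It thought, probably mistakenly, that the fluorine on C1 would shift the electrophilic character of the ring toward C2; fluorine donates π density toward C2 and more likely leaves C1 the more electrophilic of the two. It judged that the trifluoromethyl group would lower the terminal coefficient at C8 somewhat, but on its view of the fluorine it judged C2 to be the more reactive ring carbon. The forecaster concluded that C8-C2 would be the shorter bond at the transition state and that C7-C1 would be the longer one. The forecaster judged that a barrier of that height and a ring formation exothermic only in moderation would put the transition state at the centre of the path.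

Now the calculation. The charges are IAO charges and the bond orders are of Wiberg's kind, in the IAO basis, at B3LYP-D3(BJ)/def2-SVP.

The optimised saddle point has a C7-C1 distance of 2.24 Å at the transition state. The forecast of 2.35 Å for C7-C1 turned out 0.11 Å too long, which counts as a hit. The calculation sets the other forming bond at a C8-C2 distance of 2.20 Å. On the bond from C8 to C2, the forecast of 2.15 Å for C8-C2 turned out 0.05 Å too short, which counts as a hit. For scale, the optimised structure at the far end of the path has a C7-C1 distance of 1.54 Å at the product end of the path and a C8-C2 distance of 1.53 Å.

How far have the bonds come? The forming bonds show a C7-C1 bond order of 0.33 at the transition state and a C8-C2 bond order of 0.37. Along the chain of partner A the computed values are a C7-C9 bond order of 1.49, a C9-C6 bond order of 1.40 and a C6-C8 bond order of 1.43. In the ring of partner B there is a C1-C2 bond order of 1.36. Set against both ends of the path, C7-C1 stands at 34% of its change in bond order, and C8-C2 stands at 38% of its change in bond order. The two forming bonds have made 36% of their change in bond order on average. The blind forecast that the transition state would be central does not hold: this is an early transition state. The path has a single stage, and along the path C8-C2 and C7-C1 change together.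

The frontier orbitals of the two partners come next. The gap from the HOMO of partner B to the LUMO of partner A at B3LYP-D3(BJ)/def2-SVP, 6.0 eV, is larger than the gap from the HOMO of partner A to the LUMO of partner B at B3LYP-D3(BJ)/def2-SVP, 3.3 eV. On charge, partner A has given up 0.12 e of charge at the transition state, and partner B has taken up 0.12 e of charge at the transition state.

The energies remain. Unless the sentence names something else, read every energy as electronic energy at B3LYP-D3(BJ)/def2-TZVP on geometries from B3LYP-D3(BJ)/def2-SVP in the gas phase and every barrier as measured from the separated molecules. The step as a whole comes out with a reaction energy that comes to -30.6 kcal/mol between the separate, relaxed molecules of the two sides, in electronic energy at B3LYP-D3(BJ)/def2-TZVP//B3LYP-D3(BJ)/def2-SVP in the gas phase. The saddle point can then be split into distortion and interaction. The 22.0 kcal/mol of electronic energy to distort partner A, the 12.2 kcal/mol of electronic energy to distort partner B and the electronic interaction energy of -23.4 kcal/mol between them add up to the barrier of 10.8 kcal/mol in electronic energy above the separated molecules at B3LYP-D3(BJ)/def2-SVP in the gas phase. The electronic distortion energy of partner B at B3LYP-D3(BJ)/def2-SVP in the gas phase, 12.2 kcal/mol, is smaller than that of partner A, 22.0 kcal/mol.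

That leaves the height of the barrier. One set of structures, the saddle point and the minima on both sides as optimised at B3LYP-D3(BJ)/def2-SVP, gives a barrier in electronic energy above the separated molecules in the gas phase of 10.8 kcal/mol at B3LYP-D3(BJ)/def2-SVP, 10.5 kcal/mol at B3LYP-D3(BJ)/6-31G(d), 15.0 kcal/mol at ωB97X-D/def2-SVP, 21.1 kcal/mol at ωB97X-D/def2-TZVP and 17.0 kcal/mol at B3LYP-D3(BJ)/def2-TZVP. The blind forecast of 22.0 kcal/mol for the barrier in electronic energy above the separated molecules at B3LYP-D3(BJ)/def2-TZVP//B3LYP-D3(BJ)/def2-SVP in the gas phase turned out 5.0 kcal/mol too high. On the same geometries the more reliable ωB97M-V/def2-TZVP gives this step a barrier of 18.5 kcal/mol and a reaction energy of -43.0 kcal/mol.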